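`COC(=O)[c:2]1c(=O)o[cH:5][cH:1][cH:3]1.C[C:6](CO)=[CH2:4]`

Take C2-C4 and C5-C6, the two bonds you have to make in `COC(=O)[c:2]1c(=O)o[cH:5][cH:1][cH:3]1.C[C:6](CO)=[CH2:4]>>COC(=O)[C@@:2]12C(=O)O[C@@H:5]([CH:1]=[CH:3]1)[C@:6](C)(CO)[CH2:4]2`. As drawn, from left to right, this step is a Diels-Alder reaction of a 2-pyrone with an alkene. No bond marked in this step breaks, yet four bonds change their order, and you can read each of them off the drawing. What is the ring molecule? It is a six-membered ring holding one oxygen and one carbonyl carbon, with a methyl ester group on C2. Walk round it from C2 and you meet C3, C1 and C5, each bearing one hydrogen, then the ring oxygen, then the carbonyl carbon, which closes back onto C2. The two ends of the diene are therefore C2, with the ester group, and C5, with the ring oxygen. What is the partner? It is an alkene with a methylene end, C4, and a second end, C6, that bears a methyl group and a hydroxymethyl group and has no hydrogen. Which end goes where? C4 bonds to C2, and C6 bonds to C5. C4-C6 drops to a single bond. C2-C3 and C1-C5 each drop to a single bond, and C3-C1 rises to a double bond. What is new in the product? A six-membered carbon ring now runs through C2, C3, C1, C5, C6 and C4, and the ring oxygen and carbonyl carbon stay as a bridge between C2 and C5. C2 now bears four carbon neighbours, and so does C6.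

Both barriers are electronic energies in the gas phase, counted from the separated molecules, on geometries from B3LYP-D3(BJ)/def2-SVP. From B3LYP/def2-SVP to B3LYP-D3(BJ)/def2-SVP this step's barrier goes from 26.3 kcal/mol to 13.2 kcal/mol: by -13.1 kcal/mol. The class's own record, 31 steps computed alike: a median move of -12.5 kcal/mol, eight of ten from -13.8 kcal/mol to -11.2 kcal/mol: this step lies inside that span. The barrier at B3LYP/def2-SVP with the class's median added came within 1.3 kcal/mol of the barrier at B3LYP-D3(BJ)/def2-SVP in eight of ten or more of these steps: allow for as much on a next step of the class. For this step the sum is 13.8 kcal/mol and the barrier at B3LYP-D3(BJ)/def2-SVP 13.2 kcal/mol: 0.6 kcal/mol apart, within the allowance.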